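`COc1ccc([C:3]2=[CH:2][CH2:5][C:9](=[O:8])[CH2:4]2)cc1`

Two bonds have to be broken, C5-C9 and C4-C9, and every other change is one of bond order along links already present. The reaction as drawn is `COc1ccc([C:3]2=[CH:2][CH2:5][C:9](=[O:8])[CH2:4]2)cc1>>COc1ccc([C:3]([CH:2]=[CH2:5])=[CH2:4])cc1.[C-:9]#[O+:8]`. The step drawn here, read from left to right, is a cheletropic loss of carbon monoxide from a cyclic ketone to a diene.

The reactant `COc1ccc([C:3]2=[CH:2][CH2:5][C:9](=[O:8])[CH2:4]2)cc1` is built on a five-membered ring of C3, C2, C5, C9 and C4. C9 is the ketone carbon and carries O8 as its carbonyl oxygen. Its two ring neighbours, C5 and C4, are both methylene carbons with two hydrogens each. The ring double bond lies between C3 and C2. C2 bears one hydrogen, and C3 bears the para-methoxyphenyl group: a benzene ring with a methoxy group on the carbon opposite the point of attachment. None of the bonds in that group changes as drawn, and the group stays on C3 throughout.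

C5-C9 and C4-C9 break in the same step, and C9 leaves the ring with O8 attached. The small product is carbon monoxide `[C-:9]#[O+:8]`, in which C9-O8 is drawn as a triple bond, with a formal negative charge on C9 and a formal positive charge on O8. The five-membered ring is gone in the diene `[CH2:5]=[CH:2][C:3](=[CH2:4])c1ccc(OC)cc1`: C5-C2 rises to a double bond, C3-C4 rises to a double bond, and C2-C3 drops to a single bond. C4 and C5 are now terminal methylene ends, C2 bears its one hydrogen, and C3 bears the para-methoxyphenyl group.

B3LYP-D3(BJ)/def2-SVP, gas phase, for energies, geometries and harmonic frequencies alike; in this class one molecule passes through the saddle point, and both barriers count from the reactant at its lowest located minimum. Zero-point energy is what a molecule's vibrations keep at absolute zero; a barrier takes in its change from starting point to saddle point. A correction of -2.4 kcal/mol leads from 55.3 kcal/mol in electronic energy to 52.9 kcal/mol with zero-point energy. In the 383 reactions counted for this class the median correction is -2.5 kcal/mol, four in five from -2.8 kcal/mol to -2.3 kcal/mol. What to try on a further reaction of the class: take off 2.5 kcal/mol, allow a margin of 0.3 kcal/mol; at least four cases in five stayed inside that. Here: 52.8 kcal/mol with the median correction, 52.9 kcal/mol by the calculation: 0.1 kcal/mol apart, inside the margin.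

How often such an estimate holds was counted on some computed cases of the class; for further cases it may hold less often.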